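Question: for the rearrangement `C/[CH:9]=[CH:4]\[CH2:3][O:6]/[CH:2]=[CH:7]/C#N>>C[C@@H:9]([CH:4]=[CH2:3])[C@@H:7](C#N)[CH:2]=[O:6]` through a boat-shaped ring of six reacting atoms, how high is the barrier, how long are the two changing sigma bonds at the saddle point, and where on the path does the saddle point lie?

The forecaster thought of a sigmatropic shift of an allyl vinyl ether on seeing the structures. That much can be read from the drawing. In `C/[CH:9]=[CH:4]\[CH2:3][O:6]/[CH:2]=[CH:7]/C#N` the atoms C9, C4, C3, O6, C2 and C7 follow one another in a chain. C7-C9 forms, and O6-C3 breaks. C2-O6 rises to a double bond and C3-C4 rises to a double bond. C7-C2 drops to a single bond and C4-C9 drops to a single bond. The outcome is the aldehyde `[CH2:3]=[CH:4][C@H:9](C)[C@@H:7](C#N)[CH:2]=[O:6]`. The cyano group stands on C7 and a methyl group stands on C9, so both ends of the new bond carry a substituent.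

The forecaster reasoned that trading a carbon-carbon double bond for a carbonyl group would release energy. It reasoned that the forming bond should therefore still be long at the saddle point, while the ether bond should be stretched only partway. The forecaster argued that the cyano group would stabilise charge on the oxygen-bearing fragment as the bond to C3 loosens, and that this should push the breaking of that bond somewhat further on. The forecaster judged the two bonds balanced enough to call the transition state central. For the barrier, the forecaster assumed a chair path made easier by the cyano group, and it thought the boat would cost extra through eclipsing and poorer overlap of the two allylic fragments. The methyl group was thought to add only a small penalty in the boat.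

Now the geometry of the optimised saddle point, starting with the new carbon-carbon bond. The structure shows C7-C9 at 2.53 Å at the transition state, against C7-C9 at 1.57 Å at the product end of the path. The blind forecast of 2.30 Å for C7-C9 at the transition state was 0.23 Å too short. The ether bond comes next: the path starts with O6-C3 at 1.44 Å at the reactant end of the path and reaches O6-C3 at 2.08 Å at the transition state. On this second distance, the forecast of 1.95 Å for O6-C3 was 0.13 Å too short, which counts as a hit.

How far has each bond come in electronic terms? A convention is needed here: by bond order is meant the Wiberg bond order in the IAO basis, by charge the IAO charge, at B3LYP-D3(BJ)/def2-SVP. In the calculation, C7-C9 has covered 24% of the way to its product bond order at the transition state, and O6-C3 has covered 67% of the way to its product bond order. The bonds of the two allylic fragments can be set beside these: the saddle point has a bond order of 1.50 for C2-O6 and a bond order of 1.40 for C7-C2 on the oxygen side. On the carbon side it has a bond order of 1.46 for C3-C4 and a bond order of 1.49 for C4-C9. For the pair of sigma bonds, on average the two forming and breaking bonds stand at 45% of their change in bond order. As to the place of the saddle point on the path, the blind forecast that the transition state would be central holds: this is a central transition state.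

What remains is the height of the climb. For the energies, what follows is electronic energy at ωB97M-V/def2-TZVP on geometries from B3LYP-D3(BJ)/def2-SVP in the gas phase wherever nothing else is named, with each barrier counted from the minimum at the reactant end of the path. The product end is reached with a reaction energy of -9.8 kcal/mol in electronic energy between the minima at the two ends of the path at ωB97M-V/def2-TZVP//B3LYP-D3(BJ)/def2-SVP in the gas phase. For the boat saddle point the computed result is a barrier in electronic energy above the minimum at the reactant end of the path at ωB97M-V/def2-TZVP//B3LYP-D3(BJ)/def2-SVP in the gas phase that comes to 36.9 kcal/mol. Set against that value, the blind forecast of 30.0 kcal/mol for the barrier in electronic energy above the minimum at the reactant end of the path at ωB97M-V/def2-TZVP//B3LYP-D3(BJ)/def2-SVP in the gas phase was 6.9 kcal/mol too low.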